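`C[N:3]([C:9](c1cccc([N+](=O)[O-])c1)=[O:5])[SiH:6](C)C>>C/[N:3]=[C:9](\c1cccc([N+](=O)[O-])c1)[O:5][SiH:6](C)C`

`C[N:3]([C:9](C(F)F)=[O:5])[SiH:6](C)C>>C/[N:3]=[C:9](\C(F)F)[O:5][SiH:6](C)C`

The two reactions shown share their class: either one, taken from left to right as drawn, is a 1,3-shift of a silyl group from nitrogen to oxygen.

The group on C9 is the single change: a 3-nitrophenyl ring in the 3-nitrophenyl member, a difluoromethyl group in the difluoromethyl member. On the left-hand side of each reaction stands an amide in which N3 carries a methyl group, the carbonyl carbon C9 and a dimethylsilyl group with its silicon Si6; C9 is double-bonded to O5. On the right-hand side stands an isomer of that molecule. In both members the right-hand side has the bond Si6-O5, which the left-hand side lacks, and the bond Si6-N3 is gone. N3-C9, a single bond on the left, rises to a double bond, and C9-O5 drops to a single bond. On both sides the changed group is bonded directly to C9, an atom whose bonds to N3 and O5 change, and it has no bond to N3, O5 or Si6. In the 3-nitrophenyl member a ring carbon makes that bond to C9, and the nitro group stands on the ring at the position meta to that carbon, away from the atoms whose bonds change. In the difluoromethyl member the carbon bonded to C9 carries both fluorine atoms, which stand one atom away from C9.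

Structures are not part of the comparison: reactants and products are those of B3LYP-D3(BJ)/def2-SVP, and so are the harmonic frequencies; both reaction energies are defined alike: the difference between the reactant and the product, each at its lowest located minimum, with the left-hand side subtracted; the four reaction energies are computed at B3LYP-D3(BJ)/def2-SVP for the gas phase; lower means more negative or less positive, and a lower member is named only where the two differ by more than 1.0 kcal/mol; in the free energies the temperature is 298.15 K and each molecule is an ideal gas at 1 atm.

In electronic energy the 3-nitrophenyl member shows a reaction energy of 3.4 kcal/mol, the difluoromethyl member one of 4.5 kcal/mol: the 3-nitrophenyl member is lower in reaction energy by 1.1 kcal/mol.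

In free energy, 2.7 kcal/mol is computed as the reaction energy of the 3-nitrophenyl member, 3.2 kcal/mol as that of the difluoromethyl member: too close to call, the difference being 0.5 kcal/mol.

The difference, the difluoromethyl member's reaction energy less the 3-nitrophenyl member's, is what a formal exchange would cost or give: the difluoromethyl member's reaction forwards together with the 3-nitrophenyl member's backwards.

As the kind of energy changes, the 3-nitrophenyl member's reaction energy shifts by -0.7 kcal/mol, the difluoromethyl member's by -1.3 kcal/mol; the difference reads +1.1 kcal/mol in electronic energy and +0.5 kcal/mol in free energy and so changes by 0.6 kcal/mol.

Within the class (216 counted pairs from 160 reactions), 0.5 kcal/mol is the median size of a difference's change, 0.9 kcal/mol that of a reaction energy's shift; in eight pairs out of ten the change is 1.0 kcal/mol or less; a lower member is named in electronic energy in 95 pairs; in free energy that member stays lower in 66, gives way in none, and the call is too close in 29; this pair is one of the pairs counted for the class.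

If a pair is a new one of this class, the difference in electronic energy is kept as the estimate in free energy, with 1.0 kcal/mol either way covering eight cases out of ten; the lower member stays the lower in 66 of 95 pairs that can be ranked; for a single reaction energy the median shift is 0.9 kcal/mol: above a difference's 0.5 kcal/mol, yet under twice that; whether the harmonic treatment is right in itself, these counts do not say.

This pair: a change of 0.6 kcal/mol in the difference, within the 1.0 kcal/mol that covers eight pairs in ten; in electronic energy the lower reaction energy belongs to the 3-nitrophenyl member; in free energy the call is too close.

How often such an estimate holds was counted on some computed cases of the class; for further cases it may hold less often.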